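`FC(F)(F)c1ccc([C@@H:1]2[CH:5]=[CH:3][S:7]2)cc1`

S7-C1 has to break in `FC(F)(F)c1ccc([C@@H:1]2[CH:5]=[CH:3][S:7]2)cc1>>FC(F)(F)c1ccc(/[CH:1]=[CH:5]/[CH:3]=[S:7])cc1`, and no new pair of atoms becomes bonded. Around that break the drawing rearranges what remains: C5-C1 rises to a double bond, C3-C5 drops to a single bond, and S7-C3 rises to a double bond. The reactant holds a four-membered ring with one sulfur atom in it, and the product is an open chain ending in a carbon-sulfur double bond. C1 bears one hydrogen and a benzene ring, and that benzene ring has a trifluoromethyl group para to C1. The step drawn here, read from left to right, is a four-electron ring opening of a 2H-thiete.

A drawing fixes the two ends and leaves everything between them open, and a careful reader has several things to find out. How far does S7-C1 stretch on the way to the saddle point? Do the neighbouring ring bonds change along with it, or do they wait? Which end of the breaking bond takes up electrons? Is there any intermediate on the way? How high is the climb, and how much does its height depend on the method?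

Distance comes first. The optimised structures have S7-C1 at 1.91 Å at the reactant end of the path and S7-C1 at 2.48 Å at the transition state. A distance by itself leaves open how much bonding remains. The charges are IAO charges and the bond orders are of Wiberg's kind, in the IAO basis. The calculation shows S7-C1 with a bond order of 0.53 at the transition state, and S7-C1 has made 50% of its change in bond order. The remaining ring bonds are the next thing to check. The same structure carries C5-C1 with a bond order of 1.23, C3-C5 with a bond order of 1.62 and S7-C3 with a bond order of 1.34.

Now the two ends of the breaking bond. On one end the calculation places a charge of 0.10 e on S7 at the reactant end of the path and a charge of -0.07 e on S7 at the transition state. The other end has a charge of -0.14 e on C1 at the reactant end of the path and a charge of -0.04 e on C1 at the transition state.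

Where on the path does all this lie, and does anything sit between reactant and product? The transition state is central, and the path runs in one stage.

Then the height of the climb, and whether it survives a change of functional and basis set. What follows is electronic energy at B3LYP-D3(BJ)/def2-SVP in the gas phase, with each barrier counted from the reactant at its lowest located minimum, wherever nothing else is named. On the geometries optimised at B3LYP-D3(BJ)/def2-SVP, the saddle point's and those of the minima on both sides, the barrier in electronic energy above the reactant at its lowest located minimum in the gas phase comes to 15.7 kcal/mol at B3LYP-D3(BJ)/def2-SVP, 15.5 kcal/mol at B3LYP-D3(BJ)/def2-TZVP, 20.1 kcal/mol at PBE0-D3(BJ)/def2-TZVP and 21.8 kcal/mol at ωB97X-D/6-311+G(d,p). Does a surrounding continuum change the height? Going from the gas phase to a conductor-like polarizable continuum model of acetonitrile at B3LYP-D3(BJ)/def2-SVP, in electronic energy, lowers the barrier, counted from the reactant at its lowest located minimum, by 1.4 kcal/mol. Going from the gas phase to a conductor-like polarizable continuum model of toluene at B3LYP-D3(BJ)/def2-SVP, in electronic energy, moves the barrier, counted from the reactant at its lowest located minimum, by 0.7 kcal/mol: the two values count as about the same. Last, where does the step end? The calculation closes it with a reaction energy of -13.8 kcal/mol at B3LYP-D3(BJ)/def2-SVP in the gas phase, in electronic energy, between the reactant and the product, each at its lowest located minimum. With the geometries unchanged, a better level, ωB97M-V/def2-TZVP, gives this step a barrier of 23.3 kcal/mol and a reaction energy of -6.2 kcal/mol.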